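I write the step down with its labels: `[cH:2]1[cH:7][n:5][n:3][cH:11][n:10]1.COB(OC)/[CH:6]=[CH:8]/C>>COB(OC)[C@@H:6]1[C@H:11]2[N:3]=[N:5][C@H:7]([CH:2]=[N:10]2)[C@H:8]1C`. C6 carries the boron with its two methoxy groups. C8 carries a methyl group. C6 and C8 share the double bond of the open-chain partner. The other molecule is a six-membered ring with three nitrogen atoms. C7 carries a hydrogen, with N5 on one side and C2 on the other. C11 carries a hydrogen too, and it stands between N3 and N10, so it has two nitrogen neighbours. Two bonds form: C7-C8 and C11-C6. C8-C6 drops to a single bond. N5-N3 rises to a double bond, and C2-N10 rises to a double bond.

The step drawn here, read from left to right, is a Diels-Alder reaction of an azine with an alkene.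

Now the height. How high is this saddle point? Does the answer change with the kind of energy? From which zero do I count?

I fix the convention now: barriers are counted from the separated molecules; unless something else is named they are given in electronic energy, in the gas phase, at ωB97M-V/def2-TZVP//B3LYP-D3(BJ)/def2-SVP. On that footing the step has a barrier of 17.3 kcal/mol in electronic energy above the separated molecules at ωB97M-V/def2-TZVP//B3LYP-D3(BJ)/def2-SVP in the gas phase.

I go through the kinds of energy one at a time. Zero-point energy comes next, and here I find a barrier of 19.1 kcal/mol in electronic energy with zero-point energy above the separated molecules at ωB97M-V/def2-TZVP//B3LYP-D3(BJ)/def2-SVP in the gas phase. Enthalpy is my next stop, with a barrier of 18.2 kcal/mol in enthalpy above the separated molecules at ωB97M-V/def2-TZVP//B3LYP-D3(BJ)/def2-SVP in the gas phase.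

The free energy of activation is the difference in Gibbs free energy between the saddle point and its starting point, the quantity that rate theory ties to a rate constant. With harmonic modes I get a barrier of 33.0 kcal/mol in free energy (harmonic, 1 atm) above the separated molecules at ωB97M-V/def2-TZVP//B3LYP-D3(BJ)/def2-SVP in the gas phase. Treating the low modes after Grimme, I get a barrier of 33.5 kcal/mol in free energy (low modes after Grimme, 1 atm) above the separated molecules at ωB97M-V/def2-TZVP//B3LYP-D3(BJ)/def2-SVP in the gas phase.

Next I change the standard state. The harmonic treatment now gives a barrier of 31.1 kcal/mol in free energy (harmonic, 1 M) above the separated molecules at ωB97M-V/def2-TZVP//B3LYP-D3(BJ)/def2-SVP in the gas phase. The Grimme treatment gives a barrier of 31.6 kcal/mol in free energy (low modes after Grimme, 1 M) above the separated molecules at ωB97M-V/def2-TZVP//B3LYP-D3(BJ)/def2-SVP in the gas phase.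

All of these count from the separated molecules. The two partners also form a complex, and from that complex I find a barrier of 23.7 kcal/mol in electronic energy above the complex of the two partners at ωB97M-V/def2-TZVP//B3LYP-D3(BJ)/def2-SVP in the gas phase. I still want the distance between the two zeros.

Counted from the complex of the two partners the barrier in electronic energy at B3LYP-D3(BJ)/def2-SVP in the gas phase is 9.8 kcal/mol higher than counted from the separated molecules. Keep basis-set superposition in mind: with a double-zeta basis, partners that sit close use each other's basis functions, so the complex and the saddle point both come out a few kcal/mol too low relative to the separated molecules.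

Where does the step lead? The path shows a -3.6 kcal/mol reaction energy in electronic energy between the minima at the two ends of the path at B3LYP-D3(BJ)/def2-SVP in the gas phase. The step has a -10.5 kcal/mol reaction energy in electronic energy between the minima at the two ends of the path at ωB97M-V/def2-TZVP//B3LYP-D3(BJ)/def2-SVP in the gas phase.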